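I start with the drawing: `C[C:8](=[CH2:1])[C:2](C)=[CH2:9].c1coc([C:3](c2ccco2)=[S:6])c1>>C[C:8]1=[C:2](C)[CH2:9][S:6][C:3](c2ccco2)(c2ccco2)[CH2:1]1`. On the left, C8 and C2 each carry a methyl group. C1 and C9 are the methylene ends, C1 on C8 and C9 on C2. The other partner has C3 double-bonded to S6, and C3 carries two furan rings, each joined through the carbon next to its ring oxygen.

The step drawn here, read from left to right, is a hetero-Diels-Alder reaction of a diene with a thiocarbonyl compound.

Now the bonds. Two bonds form: C1-C3 and C9-S6. C3-S6 drops to a single bond. C8-C2 rises to a double bond. C1-C8 and C2-C9 each drop to a single bond. The product has a ring, and I count round it: C1, C3, S6, C9, C2, C8. That makes six atoms.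

I take the saddle point and the minima on both sides as optimised at B3LYP-D3(BJ)/def2-SVP. Every other level is a single point on those geometries. Three questions are open. How high is the barrier at each level? What is the reaction energy at each? How large is each shift against the geometry's own level?

I fix the convention now. Here the level is B3LYP-D3(BJ)/def2-SVP in the gas phase, energies are told in electronic energy and a barrier is measured from the separated molecules, save where something else is named. I begin with the home number, and the calculation finds a 6.4 kcal/mol barrier in electronic energy above the separated molecules at B3LYP-D3(BJ)/def2-SVP in the gas phase.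

Next I keep the basis set and leave out the dispersion term. That single point carries a 19.4 kcal/mol barrier in electronic energy above the separated molecules at B3LYP/def2-SVP//B3LYP-D3(BJ)/def2-SVP in the gas phase.

Then I put the dispersion term back and change the basis set. One basis set comes out with an 8.1 kcal/mol barrier in electronic energy above the separated molecules at B3LYP-D3(BJ)/6-31G(d)//B3LYP-D3(BJ)/def2-SVP in the gas phase. The other one yields a 10.0 kcal/mol barrier in electronic energy above the separated molecules at B3LYP-D3(BJ)/def2-TZVP//B3LYP-D3(BJ)/def2-SVP in the gas phase.

Now I turn to the far end of the step. What separates the two sides? The home level has a -27.6 kcal/mol reaction energy in electronic energy between the separate, relaxed molecules of the two sides at B3LYP-D3(BJ)/def2-SVP in the gas phase. Leaving out the dispersion term, I read a -16.0 kcal/mol reaction energy in electronic energy between the separate, relaxed molecules of the two sides at B3LYP/def2-SVP//B3LYP-D3(BJ)/def2-SVP in the gas phase. With the next basis set comes a -25.6 kcal/mol reaction energy in electronic energy between the separate, relaxed molecules of the two sides at B3LYP-D3(BJ)/6-31G(d)//B3LYP-D3(BJ)/def2-SVP in the gas phase. The last level brings a -22.0 kcal/mol reaction energy in electronic energy between the separate, relaxed molecules of the two sides at B3LYP-D3(BJ)/def2-TZVP//B3LYP-D3(BJ)/def2-SVP in the gas phase.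

I go back to the barrier and set each level against the geometry's own. What does the dispersion term do here? At B3LYP-D3(BJ)/def2-SVP, in electronic energy, the D3(BJ) dispersion term lowers the barrier, counted from the separated molecules, by 13.0 kcal/mol.

And each change of basis set? In electronic energy in the gas phase, the change from B3LYP-D3(BJ)/def2-SVP to B3LYP-D3(BJ)/6-31G(d)//B3LYP-D3(BJ)/def2-SVP raises the barrier, counted from the separated molecules, by 1.7 kcal/mol. One change remains, and in electronic energy in the gas phase, the change from B3LYP-D3(BJ)/def2-SVP to B3LYP-D3(BJ)/def2-TZVP//B3LYP-D3(BJ)/def2-SVP raises the barrier, counted from the separated molecules, by 3.6 kcal/mol. Outside that comparison, ωB97M-V/def2-TZVP, which benchmarks usually find more accurate, gives this step a barrier of 12.1 kcal/mol and a reaction energy of -34.2 kcal/mol on the same geometries.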